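How high is the climb before the two ends of this chain join into a ring? Here is the step as drawn: `C/[N:5]=[CH:1]/[N-:3][N+:6]#[C:4]c1ccco1>>C[n:5]1[cH:1][n:3][n:6][c:4]1-c1ccco1`. As drawn, from left to right, this step is a ring closure of an N-imidoyl nitrile imine to a 4H-1,2,4-triazole.

On the left stands an open chain. A methyl group sits on N5, and N5 is double-bonded to C1. C1 is joined to N3, which carries the formal negative charge. N3 is joined to N6, which carries the formal positive charge, and N6 is triply bonded to C4. C4 bears the furan ring. The product on the right holds a five-membered ring, with the methyl group and the furan ring on neighbouring ring atoms.

The new bond is C4-N5, and the drawing shows no bond that breaks. N3-C1, C4-N6 and C1-N5 are also drawn differently on the two sides. What has to be known, then? How wide is the gap between C4 and N5 at the saddle point? How far has the new bond come there, and what do the bonds along the chain look like? Has charge moved between the two closing ends?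

For these questions, the charges are IAO charges and the bond orders are of Wiberg's kind, in the IAO basis, at B3LYP-D3(BJ)/def2-SVP. The optimised saddle point has C4-N5 at 2.48 Å at the transition state, against C4-N5 at 1.38 Å at the product end of the path. Its new bond stands at a bond order of 0.18 for C4-N5 at the transition state, and C4-N5 has made 10% of its change in bond order. Along the chain the calculation finds a bond order of 1.18 for N3-C1, a bond order of 2.12 for C4-N6 and a bond order of 1.75 for C1-N5. Placed on the path, the saddle point is early.

Now the two closing ends. N5 carries -0.33 e on N5 at the reactant end of the path and -0.32 e on N5 at the transition state. C4 carries 0.04 e on C4 at the reactant end of the path and 0.09 e on C4 at the transition state.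

That leaves the opening question, and with it the energies. The level is ωB97M-V/def2-TZVP//B3LYP-D3(BJ)/def2-SVP in the gas phase and the energies are given in electronic energy, unless something else is named; a barrier is counted from the minimum at the reactant end of the path. The climb appears in the calculation as a barrier in electronic energy above the minimum at the reactant end of the path at ωB97M-V/def2-TZVP//B3LYP-D3(BJ)/def2-SVP in the gas phase that comes to 3.8 kcal/mol. And where does the step end? The ring closure closes with a -63.5 kcal/mol reaction energy in electronic energy between the minima at the two ends of the path at ωB97M-V/def2-TZVP//B3LYP-D3(BJ)/def2-SVP in the gas phase.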